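A: Look at the bonds in `O=[C:5]1[CH:9]=[C:7](c2ccccc2)[C@@H:6]1Oc1ccccc1>>O=[C:5]=[CH:9]/[C:7](c1ccccc1)=[CH:6]/Oc1ccccc1`. C5-C6 breaks, and no new bond forms between separate atoms.

B: Yet the drawing changes elsewhere too. What happens along the rest of the ring?

A: C5-C9 rises to a double bond, C7-C6 rises to a double bond, and C9-C7 drops to a single bond. The phenyl group stays on C7 and the phenoxy group stays on C6. C5 keeps its oxygen.

B: So what do we call the step?

A: As drawn, from left to right, this step is an electrocyclic ring opening of a cyclobutenone to a vinylketene.

B: Then the open questions. How high is the barrier? From where is it counted? What becomes of it when the same geometries go to other levels?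

A: The convention comes before any energy. Energies are given in electronic energy at ωB97M-V/def2-TZVP//B3LYP-D3(BJ)/def2-SVP in the gas phase, unless something else is named, and a barrier is counted from the reactant at its lowest located minimum.

B: Good. And the climb to the saddle point?

A: The calculation arrives at a barrier of 25.2 kcal/mol in electronic energy above the reactant at its lowest located minimum at ωB97M-V/def2-TZVP//B3LYP-D3(BJ)/def2-SVP in the gas phase.

B: The path also ends in a minimum on the reactant side. What is the count from that starting point?

A: That start yields a barrier of 24.1 kcal/mol in electronic energy above the minimum at the reactant end of the path at ωB97M-V/def2-TZVP//B3LYP-D3(BJ)/def2-SVP in the gas phase.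

B: Now keep the geometries and change the level. What comes out?

A: The barrier in electronic energy above the reactant at its lowest located minimum in the gas phase, always with the saddle point and the minima on both sides as optimised at B3LYP-D3(BJ)/def2-SVP, comes to 21.8 kcal/mol at B3LYP-D3(BJ)/def2-SVP, 22.0 kcal/mol at B3LYP-D3(BJ)/6-31G(d), 20.6 kcal/mol at B3LYP-D3(BJ)/def2-TZVP, 26.6 kcal/mol at ωB97X-D/def2-SVP and 25.2 kcal/mol at ωB97M-V/def2-TZVP.

B: Take these against the level of the geometries, one at a time.

A: Beginning with the change of basis set, going from B3LYP-D3(BJ)/def2-SVP to B3LYP-D3(BJ)/6-31G(d)//B3LYP-D3(BJ)/def2-SVP, in electronic energy in the gas phase, moves the barrier, counted from the reactant at its lowest located minimum, by 0.2 kcal/mol, which counts as about the same.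

B: And the second basis set?

A: Here, going from B3LYP-D3(BJ)/def2-SVP to B3LYP-D3(BJ)/def2-TZVP//B3LYP-D3(BJ)/def2-SVP, in electronic energy in the gas phase, lowers the barrier, counted from the reactant at its lowest located minimum, by 1.2 kcal/mol.

B: One comparison remains.

A: It runs like this: going from B3LYP-D3(BJ)/def2-SVP to ωB97X-D/def2-SVP//B3LYP-D3(BJ)/def2-SVP, in electronic energy in the gas phase, raises the barrier, counted from the reactant at its lowest located minimum, by 4.7 kcal/mol.

B: Where does the step lead, then? The open chain `O=C=C/C(=C/Oc1ccccc1)c1ccccc1` stands at the far end of the path.

A: The step has a 0.9 kcal/mol reaction energy in electronic energy between the minima at the two ends of the path at B3LYP-D3(BJ)/def2-SVP in the gas phase.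

B: And at the level of our convention?

A: The step has a 2.4 kcal/mol reaction energy in electronic energy between the minima at the two ends of the path at ωB97M-V/def2-TZVP//B3LYP-D3(BJ)/def2-SVP in the gas phase.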